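Notes to self on a four-membered ring closure, starting from what the drawing shows. The reactant is `C[C:7](=[C:9]=O)/[N:8]=[C:5](/C)N`. C7 carries a methyl group and is doubly bonded to C9, which in turn is doubly bonded to an oxygen, so C7 and C9 make up a ketene unit. C7 is also singly bonded to N8. N8 is doubly bonded to C5, and C5 bears a methyl group and an amino group. The chain that matters runs C9, C7, N8, C5, with C9 and C5 as its two ends.

The product is `C[C:7]1=[N:8][C:5](C)(N)[C:9]1=O`. Here the ends have been joined: C5-C9 forms. Along the chain, C7-C9 drops to a single bond, C7-N8 rises to a double bond, and C5-N8 drops to a single bond. C9 keeps its oxygen as a ring carbonyl, and C5 ends up with four single bonds, still holding its methyl and amino groups. At the saddle point the reacting atoms form a ring of four atoms.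

The saddle point and the minima on either side of it were optimised at B3LYP-D3(BJ)/def2-SVP; the other levels are single points on those geometries. What I want to have written down for later: how high is the climb, and how much does the number move when the level is changed?

Convention before any energy: barriers are counted from the minimum at the reactant end of the path; unless something else is named they are given in electronic energy, in the gas phase, at B3LYP-D3(BJ)/def2-SVP.

Shifts come next, going through the levels by name. Leaving out the dispersion term and keeping the basis set: set against B3LYP-D3(BJ)/def2-SVP, B3LYP/def2-SVP//B3LYP-D3(BJ)/def2-SVP moves the barrier, counted from the minimum at the reactant end of the path, by 0.3 kcal/mol, which counts as about the same, both in electronic energy in the gas phase. Next level: set against B3LYP-D3(BJ)/def2-SVP, M06-2X/def2-TZVP//B3LYP-D3(BJ)/def2-SVP raises the barrier, counted from the minimum at the reactant end of the path, by 4.9 kcal/mol, both in electronic energy in the gas phase. And the remaining one: set against B3LYP-D3(BJ)/def2-SVP, ωB97M-V/def2-TZVP//B3LYP-D3(BJ)/def2-SVP raises the barrier, counted from the minimum at the reactant end of the path, by 1.5 kcal/mol, both in electronic energy in the gas phase.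

Now the barriers themselves, in the same order of levels: on the geometries optimised at B3LYP-D3(BJ)/def2-SVP, the saddle point's and those of the minima on both sides, the barrier in electronic energy above the minimum at the reactant end of the path in the gas phase comes to 43.5 kcal/mol at B3LYP-D3(BJ)/def2-SVP, 43.8 kcal/mol at B3LYP/def2-SVP, 48.4 kcal/mol at M06-2X/def2-TZVP and 45.1 kcal/mol at ωB97M-V/def2-TZVP.

Where does the product sit relative to the reactant? At the geometry's own level the calculation gives a reaction energy in electronic energy between the minima at the two ends of the path at B3LYP-D3(BJ)/def2-SVP in the gas phase that comes to 6.2 kcal/mol. The next level has a reaction energy in electronic energy between the minima at the two ends of the path at B3LYP/def2-SVP//B3LYP-D3(BJ)/def2-SVP in the gas phase that comes to 6.4 kcal/mol. Then comes a reaction energy in electronic energy between the minima at the two ends of the path at M06-2X/def2-TZVP//B3LYP-D3(BJ)/def2-SVP in the gas phase that comes to 5.1 kcal/mol. The remaining level gives a reaction energy in electronic energy between the minima at the two ends of the path at ωB97M-V/def2-TZVP//B3LYP-D3(BJ)/def2-SVP in the gas phase that comes to 1.0 kcal/mol.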